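I read the drawing first: `COC(=O)[C@H:1]([F:9])[CH2:7][SiH3:4]>>COC(=O)[CH:1]=[CH2:7].[F:9][SiH3:4]`. C1 carries F9 and the ester group. C7 is the methylene next to it, and C7 carries Si4 with its three hydrogens. So fluorine and silicon sit on neighbouring carbons. On the right I see `C=CC(=O)OC` and `F[SiH3]`.

Now I list the changes. Si4-F9 forms. Si4-C7 breaks. C1-F9 breaks. C7-C1 rises to a double bond. That is my list, and I move on.

As drawn, from left to right, this step is a four-centre beta-elimination of a 2-substituted ethylsilane.

What should this cost? The forecaster reasoned that the new silicon-fluorine bond should be stronger than either bond it replaces. It reasoned that conjugation of the new pi bond with the ester carbonyl should add further stabilization. The forecaster expected the products to lie clearly below the reactant, and it reasoned that spending two single bonds for one single bond and one pi bond should keep that gap bounded. The forecaster thought that a four-centre transition state should be costly, since it would demand much bond reorganization at once. It expected the ester on C1 to oppose the positive character left there as fluorine departs. The forecaster reasoned that silicon reaching toward five-coordination should help only partly. It expected developing conjugation to take something off the cost.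

Time to fix the convention. What follows is electronic energy at ωB97M-V/def2-TZVP on geometries from B3LYP-D3(BJ)/def2-SVP in the gas phase wherever nothing else is named, with each barrier counted from the reactant at its lowest located minimum.

I start from the bare electronic energy, where the calculation gives a barrier in electronic energy above the reactant at its lowest located minimum at ωB97M-V/def2-TZVP//B3LYP-D3(BJ)/def2-SVP in the gas phase that comes to 34.5 kcal/mol. On the barrier, the blind forecast of 35.0 kcal/mol for the barrier in electronic energy above the reactant at its lowest located minimum at ωB97M-V/def2-TZVP//B3LYP-D3(BJ)/def2-SVP in the gas phase was 0.5 kcal/mol too high, which counts as a hit.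

Now I walk through the kinds of energy, one at a time. With zero-point energy included, I write down a barrier in electronic energy with zero-point energy above the reactant at its lowest located minimum at ωB97M-V/def2-TZVP//B3LYP-D3(BJ)/def2-SVP in the gas phase that comes to 32.9 kcal/mol.

The enthalpy of activation is the heat content of the saddle point minus that of the reactant, with zero-point and thermal motion counted in. For that quantity I write down a barrier in enthalpy above the reactant at its lowest located minimum at ωB97M-V/def2-TZVP//B3LYP-D3(BJ)/def2-SVP in the gas phase that comes to 32.9 kcal/mol.

Free energy is the next stop. Here I have a barrier in free energy (harmonic, 1 atm) above the reactant at its lowest located minimum at ωB97M-V/def2-TZVP//B3LYP-D3(BJ)/def2-SVP in the gas phase that comes to 33.0 kcal/mol. Treating the low modes after Grimme, I note a barrier in free energy (low modes after Grimme, 1 atm) above the reactant at its lowest located minimum at ωB97M-V/def2-TZVP//B3LYP-D3(BJ)/def2-SVP in the gas phase that comes to 33.0 kcal/mol. Taking the other standard state, I note a barrier in free energy (harmonic, 1 M) above the reactant at its lowest located minimum at ωB97M-V/def2-TZVP//B3LYP-D3(BJ)/def2-SVP in the gas phase that comes to 33.0 kcal/mol. With both treatments in place, I note a barrier in free energy (low modes after Grimme, 1 M) above the reactant at its lowest located minimum at ωB97M-V/def2-TZVP//B3LYP-D3(BJ)/def2-SVP in the gas phase that comes to 33.0 kcal/mol.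

Next question: where does the count start? The minimum at the reactant end of the path is a starting point of its own. From that minimum, the calculation has a barrier in electronic energy above the minimum at the reactant end of the path at ωB97M-V/def2-TZVP//B3LYP-D3(BJ)/def2-SVP in the gas phase that comes to 33.9 kcal/mol.

Last, I ask where the step leads. I note a reaction energy in electronic energy between the minima at the two ends of the path at B3LYP-D3(BJ)/def2-SVP in the gas phase that comes to -17.1 kcal/mol. I take a reaction energy in electronic energy between the minima at the two ends of the path at ωB97M-V/def2-TZVP//B3LYP-D3(BJ)/def2-SVP in the gas phase that comes to -20.3 kcal/mol. I record a reaction energy in electronic energy between the separate, relaxed molecules of the two sides at ωB97M-V/def2-TZVP//B3LYP-D3(BJ)/def2-SVP in the gas phase that comes to -16.6 kcal/mol. The blind forecast of -20.0 kcal/mol for the reaction energy in electronic energy between the separate, relaxed molecules of the two sides at ωB97M-V/def2-TZVP//B3LYP-D3(BJ)/def2-SVP in the gas phase was 3.4 kcal/mol too low.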